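Notes to self. Bonds to make and break in `C[C:8](=[S:4])[O:9][c:3]1cccc(Cl)c1>>C[C:8]([S:4][c:3]1cccc(Cl)c1)=[O:9]`: C3-S4 forms and C3-O9 breaks. C3 is the ring carbon that carries the heteroatom, and it changes partner from O9 to S4. The drawing also rewrites the middle of the molecule: O9-C8 rises to a double bond, and C8-S4 drops to a single bond. C8 keeps its methyl group throughout, and the chlorine stays on the ring, meta to C3, untouched as drawn.

The step drawn here, read from left to right, is a 1,3 shift of an aryl group from oxygen to sulfur in O-aryl thiono compounds.

Open questions for this one. How high is the saddle point that carries C3 across from O9 to S4? From which starting point does that height count? Does the number move with the level or with the medium? And where does the step lead?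

Convention for these notes: the setting, unless another is named: electronic energy, ωB97M-V/def2-TZVP//B3LYP-D3(BJ)/def2-SVP, the gas phase, with a barrier measured from the reactant at its lowest located minimum.

The climb to the saddle point comes out as a 43.3 kcal/mol barrier in electronic energy above the reactant at its lowest located minimum at ωB97M-V/def2-TZVP//B3LYP-D3(BJ)/def2-SVP in the gas phase.

Now the starting point. The minimum at the reactant end of the path is a zero of its own. Counted from there, the calculation has a 43.3 kcal/mol barrier in electronic energy above the minimum at the reactant end of the path at ωB97M-V/def2-TZVP//B3LYP-D3(BJ)/def2-SVP in the gas phase.

Next comes the level of theory, with the structures left untouched. With the saddle point and the minima on both sides kept as optimised at B3LYP-D3(BJ)/def2-SVP, the barrier in electronic energy above the reactant at its lowest located minimum in the gas phase comes to 41.4 kcal/mol at B3LYP-D3(BJ)/def2-SVP, 43.3 kcal/mol at ωB97X-D/6-311+G(d,p), 43.6 kcal/mol at ωB97X-D/def2-TZVP and 43.3 kcal/mol at ωB97M-V/def2-TZVP.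

Two of those entries get a shift of their own written down separately. For the first, from B3LYP-D3(BJ)/def2-SVP to ωB97X-D/6-311+G(d,p)//B3LYP-D3(BJ)/def2-SVP the barrier, counted from the reactant at its lowest located minimum, rises by 1.9 kcal/mol; both barriers are in electronic energy in the gas phase. For the second, from B3LYP-D3(BJ)/def2-SVP to ωB97X-D/def2-TZVP//B3LYP-D3(BJ)/def2-SVP the barrier, counted from the reactant at its lowest located minimum, rises by 2.2 kcal/mol; both barriers are in electronic energy in the gas phase.

Medium last. Does a continuum around the molecule move this barrier? The barrier, counted from the reactant at its lowest located minimum, moves by 0.0 kcal/mol on the way from the gas phase into a conductor-like polarizable continuum model of acetonitrile, at B3LYP-D3(BJ)/def2-SVP, in electronic energy: the two values count as about the same. With the other model of that solvent, the barrier, counted from the reactant at its lowest located minimum, moves by 0.2 kcal/mol on the way from the gas phase into the SMD (solvation model based on density) continuum model of acetonitrile, at B3LYP-D3(BJ)/def2-SVP, in electronic energy: the two values count as about the same. Turning to the second solvent, the barrier, counted from the reactant at its lowest located minimum, moves by 0.1 kcal/mol on the way from the gas phase into a conductor-like polarizable continuum model of toluene, at B3LYP-D3(BJ)/def2-SVP, in electronic energy: the two values count as about the same. With its other model, the barrier, counted from the reactant at its lowest located minimum, moves by 0.0 kcal/mol on the way from the gas phase into the SMD (solvation model based on density) continuum model of toluene, at B3LYP-D3(BJ)/def2-SVP, in electronic energy: the two values count as about the same.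

Where the step leads, then, with the sulfur now on the ring and the oxygen on C8. The path shows a reaction energy of -11.0 kcal/mol in electronic energy between the minima at the two ends of the path at B3LYP-D3(BJ)/def2-SVP in the gas phase. The calculation also has a reaction energy of -11.9 kcal/mol in electronic energy between the minima at the two ends of the path at ωB97M-V/def2-TZVP//B3LYP-D3(BJ)/def2-SVP in the gas phase.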